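`[H]/N=[C:1]1\[C-:4](C)[CH2:8][NH2+:5]1`

Which bonds have to be broken and made, N5-C8 and C4-C8 among them, in the step `[H]/N=[C:1]1\[C-:4](C)[CH2:8][NH2+:5]1>>[H]/N=[C:1](\[C:4](C)=[CH2:8])[NH2:5]`, and how far is its barrier corrected? The class of this step gathers steps that start from one molecule, drawn from a public data set and recomputed at one level, in each of which, as here, a carbon-nitrogen bond breaks and a carbon-carbon single bond becomes a double bond. Membership goes by the changing bonds and by which of them share an atom, not by what else the molecule bears; the largest member has 10 non-hydrogen atoms. N5-C8 is the bond that breaks, and C4-C8 rises to a double bond in the same step. No bond forms between atoms that are unbonded in the reactant. The reactant is a neutral molecule, drawn with two opposite formal charges on a four-membered ring. That ring runs from C1 to C4, from C4 to C8, from C8 to N5 and from N5 back to C1. C1 carries an imine group outside the ring, a doubly bonded nitrogen with one hydrogen on it. C4 bears the formal negative charge and a methyl group, and it has no hydrogen. C8 is the methylene carbon of the ring. N5 bears two hydrogens and the formal positive charge. At the saddle point the reacting atoms C1, C4, C8 and N5 form a ring of four atoms. The product is an open chain with no formal charges. New in it is the double bond C4-C8, which makes C8 a methylene end. C4 now bears that methylene end, the methyl group and C1. N5 is now an amino group, attached to C1 alone. The two barriers are taken from the minimum at the reactant end of the path; one level serves throughout, B3LYP-D3(BJ)/def2-SVP, for geometries and harmonic frequencies too; free energies are for an ideal gas at 1 atm, 298.15 K; in this class one molecule passes through the saddle point. Three terms lead from the electronic barrier to the free energy of activation: zero-point energy, thermal enthalpy, and minus the temperature times the entropy, each as a change. In electronic energy the barrier is 13.0 kcal/mol, in free energy 12.2 kcal/mol: this step's correction comes to -0.8 kcal/mol. Over 74 counted steps of the class: a median correction of -1.0 kcal/mol, -1.6 kcal/mol to -0.5 kcal/mol for four in five; this step's correction lies inside that range. For a further step of the class: its electronic barrier less 1.0 kcal/mol, margin 0.6 kcal/mol: enough in at least four of five counted steps. What the median correction gives here, 12.0 kcal/mol, misses the computed 12.2 kcal/mol by 0.2 kcal/mol: inside the margin.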